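I start with the atoms that react. In `C[N-:5][N+:6]#[C:4]C(F)(F)F` a methyl group sits on N5, and N5 carries the formal minus charge. N6 stands next to it with the formal plus charge and is triply bonded to C4. C4 bears the trifluoromethyl group. This chain of N5, N6 and C4 is the same in all seven members. The other partner is a terminal alkyne, here `[CH:2]#[C:9]C1CC1`. Its C2 bears one hydrogen. Its C9 bears the group that varies.

I write the step for the cyclopropyl member: `C[N-:5][N+:6]#[C:4]C(F)(F)F.C1CC1[C:9]#[CH:2]>>C[n:5]1[n:6][c:4](C(F)(F)F)[c:9](C2CC2)[cH:2]1`. Two bonds form, C4-C9 and N5-C2. Nothing breaks. N6-N5, C4-N6 and C9-C2 stay as links of the new ring. At the transition state the reacting atoms form a ring of five atoms. Going round, they are C4, N6, N5, C2 and C9. The methyl group stays on N5 and the trifluoromethyl group stays on C4. The varied group stays on C9, so it ends up on the ring atom beside the one that holds the trifluoromethyl group. C2 keeps its hydrogen and lies between N5 and C9.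

Now what differs. In every member the varied group sits directly on a reacting atom, C9. I sort the members by the atom that joins the group to C9. Carbon does this in four of them: cyclopropyl, methoxymethyl, ethyl and isopropyl. In the methoxymethyl member an oxygen stands one carbon away from C9. Oxygen joins directly in the ethoxy member, `C#COCC`. Sulfur joins in the methylthio member, `C#CSC`. Boron joins in the dimethoxyboryl member, `C#CB(OC)OC`, and that boron holds two oxygens.

How high is the climb in each member? For the energies, the level is ωB97M-V/def2-TZVP//B3LYP-D3(BJ)/def2-SVP in the gas phase and the energies are given in electronic energy, unless something else is named; a barrier is counted from the complex of the two partners. I begin with the three-membered ring and the ether side chain. The barrier in electronic energy above the complex of the two partners at ωB97M-V/def2-TZVP//B3LYP-D3(BJ)/def2-SVP in the gas phase for the cyclopropyl member, 12.7 kcal/mol, is higher than that for the methoxymethyl member, 10.8 kcal/mol. The oxygen-joined and sulfur-joined members come next. The barrier in electronic energy above the complex of the two partners at ωB97M-V/def2-TZVP//B3LYP-D3(BJ)/def2-SVP in the gas phase for the methylthio member, 11.0 kcal/mol, is lower than that for the ethoxy member, 14.0 kcal/mol. I set the ethyl and dimethoxyboryl members side by side. The barrier in electronic energy above the complex of the two partners at ωB97M-V/def2-TZVP//B3LYP-D3(BJ)/def2-SVP in the gas phase for the ethyl member, 12.5 kcal/mol, and that for the dimethoxyboryl member, 11.8 kcal/mol, are about the same. One member remains, the isopropyl one, and the calculation assigns it a barrier of 12.4 kcal/mol in electronic energy above the complex of the two partners at ωB97M-V/def2-TZVP//B3LYP-D3(BJ)/def2-SVP in the gas phase for the isopropyl member. For the whole set I note a range of 3.2 kcal/mol between the lowest and the highest value of the barrier in electronic energy above the complex of the two partners at ωB97M-V/def2-TZVP//B3LYP-D3(BJ)/def2-SVP in the gas phase in the series.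

Which other quantity changes from member to member? I take one at a time.

Now the reaction energies. In rising order of the reaction energy in electronic energy between the minima at the two ends of the path at ωB97M-V/def2-TZVP//B3LYP-D3(BJ)/def2-SVP in the gas phase: the methoxymethyl member, -114.9 kcal/mol, and the ethoxy member, -114.4 kcal/mol, about the same; the ethyl member, -113.0 kcal/mol, and the cyclopropyl member, -112.9 kcal/mol, and the isopropyl member, -112.8 kcal/mol, about the same; the methylthio member, -111.5 kcal/mol; the dimethoxyboryl member, -108.0 kcal/mol. Does the reaction energy go along with the barrier here? Among the seven members, in eight of the eleven pairs that differ in both, the lower barrier in electronic energy above the complex of the two partners at ωB97M-V/def2-TZVP//B3LYP-D3(BJ)/def2-SVP in the gas phase goes with the higher reaction energy between the minima at the two ends of the path, in the other three with the lower: the two do not go one way together; in one further pair the barrier differs though the reaction energy does not.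

How far have the two new bonds come at the transition state? I fix the terms. Here the bond orders are of Wiberg's kind, in the IAO basis, at B3LYP-D3(BJ)/def2-SVP. The transition state is early in all seven members. I check one member joined through carbon and one joined through oxygen. The two forming bonds have made 15% of their change in bond order on average at the transition state of the methoxymethyl member. The two forming bonds have made 16% of their change in bond order on average at the transition state of the ethoxy member.

How evenly do the two new bonds change? I take the three members with a heteroatom on C9. The calculation puts a synchronicity of 0.84 at the transition state of the ethoxy member beside a synchronicity of 0.89 at the transition state of the dimethoxyboryl member and a synchronicity of 0.97 at the transition state of the methylthio member. Which new bond has come further in the boron and sulfur members? At the transition state of the dimethoxyboryl member, N5-C2 and C4-C9 are about equally far along. N5-C2 and C4-C9 are about equally far along at the transition state of the methylthio member.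

Now the two distances themselves, for all seven members. The optimised structures have C4-C9 at 2.24 Å and N5-C2 at 2.59 Å at the transition state of the ethoxy member, and C4-C9 at 2.33 Å and N5-C2 at 2.43 Å at the transition state of the cyclopropyl member. The other carbon-joined members have C4-C9 at 2.34 Å and N5-C2 at 2.46 Å at the transition state of the ethyl member, C4-C9 at 2.36 Å and N5-C2 at 2.43 Å at the transition state of the isopropyl member and C4-C9 at 2.37 Å and N5-C2 at 2.43 Å at the transition state of the methoxymethyl member. Sulfur and boron on C9 come with C4-C9 at 2.41 Å and N5-C2 at 2.36 Å at the transition state of the methylthio member, and C4-C9 at 2.44 Å and N5-C2 at 2.27 Å at the transition state of the dimethoxyboryl member.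

Does the C4-C9 distance at the transition state go along with the barrier? Among the seven members, in every pair that differs in both, the lower barrier in electronic energy above the complex of the two partners at ωB97M-V/def2-TZVP//B3LYP-D3(BJ)/def2-SVP in the gas phase goes with the longer C4-C9 distance at the transition state; in two further pairs the barrier differs though that distance does not. Now the N5-C2 distance. Among the seven members, in every pair that differs in both, the lower barrier in electronic energy above the complex of the two partners at ωB97M-V/def2-TZVP//B3LYP-D3(BJ)/def2-SVP in the gas phase goes with the shorter N5-C2 distance at the transition state; in three further pairs the barrier differs though that distance does not.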